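`COCC[C@@:9]1(F)[N:6]=[N:3]1`

The bonds to be broken are C9-N6 and C9-N3, in `COCC[C@@:9]1(F)[N:6]=[N:3]1>>COCC[C:9]F.[N:6]#[N:3]`. As drawn, from left to right, this step is a loss of dinitrogen from a diazirine to a carbene. On the left stands a single molecule, `COCC[C:9]1(F)[N:6]=[N:3]1`, whose three-membered ring is made of C9, N6 and N3. Outside the ring, C9 carries a fluorine atom and a chain of two methylene groups that ends in a methoxy group. Both breaking bonds start from C9, and the ring opens at both of its carbon-nitrogen edges. On the right stand two molecules. One is `COCC[C:9]F`, the carbene, with C9 as its carbene carbon. The other is `[N:6]#[N:3]`, built from N6 and N3 alone. No bond joins two atoms that were apart on the left. N6-N3 is the one bond that differs in drawn order between the two sides: double in the ring, triple in the diatomic product.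

Throughout this class one molecule becomes two; the level is B3LYP-D3(BJ)/def2-SVP in the gas phase, for geometries and harmonic frequencies too; both reaction energies are differences between the separate, relaxed molecules of the two sides, product side less reactant side. A correction of -4.3 kcal/mol leads from this step's reaction energy of 14.7 kcal/mol in electronic energy to 10.4 kcal/mol with zero-point energy. Every vibration keeps some energy even at absolute zero, its zero-point energy; one molecule ends as two, so some vibrations have turned into free motion, and the product side holds less zero-point energy. Over all 8,144 computed steps in which one molecule becomes two, whatever their class, none larger than 24 non-hydrogen atoms, the middle one of the corrections is -3.8 kcal/mol; four in five stay between -5.0 kcal/mol and -2.4 kcal/mol; for any such step of a class not counted here: take 3.8 kcal/mol off its electronic reaction energy; margin 1.4 kcal/mol. The 107 steps counted for this class have their median correction at -4.1 kcal/mol, and four in five of the corrections lie between -4.4 kcal/mol and -3.2 kcal/mol; this step's own correction lies inside that range. To estimate the reaction energy with zero-point energy of a further step of this class, take 4.1 kcal/mol off its electronic reaction energy and allow 0.9 kcal/mol (how far that range reaches from its median); neither margin says how accurate a reaction energy is at this level: each measures the spread of the correction. The coarser rule, worked on this step, gives 10.9 kcal/mol where the calculation has 10.4 kcal/mol: 0.5 kcal/mol apart, inside the coarser rule's margin of 1.4 kcal/mol. The class's rule on this step: 14.7 kcal/mol less 4.1 kcal/mol gives 10.6 kcal/mol, 0.2 kcal/mol from the computed 10.4 kcal/mol, inside the class's margin of 0.9 kcal/mol; of the two the class's rule lands nearer. With the geometries unchanged, a better level, ωB97M-V/def2-TZVP, gives this step an electronic reaction energy of +8.3 kcal/mol.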